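`C[Se][C@@H:3]1[O:5][O:1][O:2][CH2:6]1`

A methylselanyl group and one hydrogen sit on C3 of a five-membered ring, and next to it stands C6, a methylene end. The ring runs C3, O5, O1, O2, C6, with three oxygens in a row linking the two carbons. Drawn out, the step is `C[Se][C@@H:3]1[O:5][O:1][O:2][CH2:6]1>>[O:2]=[CH2:6].C[Se]/[CH:3]=[O+:5]\[O-:1]`. The step drawn here, read from left to right, is a cycloreversion of a primary ozonide to a carbonyl oxide and a carbonyl compound. The starting material is the ring compound `C[Se][C@H:3]1[CH2:6][O:2][O:1][O:5]1`, and C3 is its one stereocentre. Two ring bonds break: C3-C6 between the carbons and O1-O2 between the oxygens. One product is formaldehyde, `[CH2:6]=[O:2]`. In it O2-C6 rises to a double bond. The other product is the carbonyl oxide `C[Se]/[CH:3]=[O+:5]\[O-:1]`. In it C3-O5 rises to a double bond, O5 carries the positive charge and O1 the negative charge. Both barriers are electronic energies in the gas phase, counted from the reactant at its lowest located minimum, on geometries from B3LYP-D3(BJ)/def2-SVP. This step's barrier is 19.2 kcal/mol at B3LYP-D3(BJ)/def2-SVP and 19.7 kcal/mol at B3LYP-D3(BJ)/def2-TZVP: it moves by +0.5 kcal/mol. That move has a median of +0.5 kcal/mol in its class (31 steps computed alike) and runs from -0.2 kcal/mol to +1.3 kcal/mol in eight of ten: this step lies inside that span. A small median move, +0.5 kcal/mol: the allowance is what to mind; for a next step computed alike expect the barrier at B3LYP-D3(BJ)/def2-TZVP within 0.8 kcal/mol of its barrier at B3LYP-D3(BJ)/def2-SVP plus the class's median: eight of ten or more of the counted steps lay inside. With nothing added this step's barriers at B3LYP-D3(BJ)/def2-SVP and at B3LYP-D3(BJ)/def2-TZVP lie 0.5 kcal/mol apart; adding the median gives 19.7 kcal/mol and leaves 0.0 kcal/mol: within the allowance. This step is one of the 31 steps counted.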